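Student: What can `Cl[C]Cc1ccccc1Cl` turn into, and how high is each way there?

Tutor: Start with what the two ways share, and draw the carbene with its reacting atoms numbered: `Clc1ccccc1[CH2:3][C:4]Cl`. C4 has two neighbours, a chlorine and C3. C3 carries the ring, the hydrogen H3 and one further hydrogen. The ring has six carbons and bears a chlorine of its own, on the carbon next to the point of attachment. Nothing in that ring takes part in the drawn change.

Now read off what can happen. H3 can pass from C3 to C4. On both paths H3-C4 forms, H3-C3 breaks and C3-C4 rises to a double bond, all in the same step. The list of drawn changes is the same for both, and the carbon skeleton stays as it is.

What separates the paths, then, is a name: the geometry of the alkene that comes out. One path is drawn as `Clc1ccccc1[CH2:3][C:4]Cl>>Clc1ccccc1/[CH:3]=[CH:4]/Cl` and ends in the E-alkene `Cl/C=C/c1ccccc1Cl`. The other is drawn as `Clc1ccccc1[CH2:3][C:4][Cl:1]>>Clc1ccccc1/[CH:3]=[CH:4]\[Cl:1]` and ends in the Z-alkene `[Cl:1]/[CH:4]=[CH:3]\c1ccccc1Cl`. Compare the two products atom by atom and you find the same connections, with the arrangement about the C3-C4 double bond as the one difference.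

That leaves three open questions. Where does the moving hydrogen stand at each transition state? How high is each barrier? And what sets the two transition states apart?

Take the hydrogen, one path at a time, and keep its two distances together as you read them. Trace H3 along the E-alkene path: H3-C4 at the E-alkene transition state, 1.35 Å, is longer than H3-C3, 1.29 Å. Turning to the Z-alkene path, H3-C4 at the Z-alkene transition state, 1.33 Å, and H3-C3, 1.30 Å, are about the same.

Those are distances; to speak of progress we need a measure of bonding as well. By bond order is meant the Wiberg bond order in the IAO basis, at B3LYP-D3(BJ)/def2-SVP. With that measure in hand, where does each saddle point stand along its path? The transition state is central in both paths.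

Now the heights. Barriers are counted from the reactant at its lowest located minimum; unless something else is named they are given in electronic energy, in the gas phase, at ωB97M-V/def2-TZVP//B3LYP-D3(BJ)/def2-SVP. Both paths start from the one carbene, which lets us set their barriers side by side: going from the E-alkene path to the Z-alkene path raises the barrier in electronic energy above the reactant at its lowest located minimum at ωB97M-V/def2-TZVP//B3LYP-D3(BJ)/def2-SVP in the gas phase by 1.7 kcal/mol, from 9.5 kcal/mol to 11.2 kcal/mol. On that gap, the E-alkene path is favoured over the Z-alkene path, of the paths computed.

What about the third question? Lay the two saddle points next to each other and go through the changing bonds. The two paths are about the same in the H3-C4 distance, the H3-C3 distance, the share of its change in bond order that H3-C4 has made and the share of its change in bond order that H3-C3 has made, all at the transition state.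

Then look past the saddle points to the two products. How do the two alkenes stand against the carbene they came from? The reaction energy in electronic energy between the separate, relaxed molecules of the two sides at ωB97M-V/def2-TZVP//B3LYP-D3(BJ)/def2-SVP in the gas phase on the E-alkene path, -58.5 kcal/mol, and that on the Z-alkene path, -57.8 kcal/mol, are about the same.

A second pair of barriers stands beside the first, and you can hold the two pairs against each other yourself: the barrier in electronic energy above the reactant at its lowest located minimum at B3LYP-D3(BJ)/def2-SVP in the gas phase on the Z-alkene path, 11.5 kcal/mol, is higher than that on the E-alkene path, 10.0 kcal/mol.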